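Which bonds change in `C[N+:7](C)([O-:3])[CH2:8]/[CH:2]=[CH:1]/c1ccncc1>>C[N:7](C)[O:3][C@H:1](c1ccncc1)[CH:2]=[CH2:8]`, and what barrier does this step carry? As drawn, from left to right, this step is a [2,3]-Meisenheimer rearrangement of an allylic amine oxide. C1-O3 has to be made and C8-N7 has to be broken. The reactant is a neutral molecule with two formal charges: N7 bears the positive charge, two methyl groups and the allylic chain through C8, while O3, bound to N7 alone, bears the negative charge. The chain runs from the methylene carbon C8 to C2, and C2 is joined to C1 by a double bond drawn trans. C1 carries a hydrogen and a pyridine ring, attached through the ring carbon opposite the ring nitrogen. In the product, C1-O3 is the new bond, O3 links N7 to C1, and N7 is a neutral amine nitrogen. C1-C2 drops to a single bond and C2-C8 rises to a double bond, which gives a terminal vinyl group on C1. C1 has four different substituents, namely hydrogen, O3, C2 and the pyridine ring, and is drawn with a defined configuration.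

As its zero a barrier has the reactant at its lowest located minimum; no structure was relaxed in a solvent model: each such model acts on the gas-phase geometries as they are; the level is B3LYP-D3(BJ)/def2-SVP throughout, and the kind of energy is electronic. For this step a barrier of 9.0 kcal/mol in the gas phase stands beside one of 13.6 kcal/mol in a conductor-like polarizable continuum model of acetonitrile; that makes a shift of +4.6 kcal/mol. Across the 45 steps counted in this class, the median shift of the barrier is +4.3 kcal/mol; eight of ten lie between +2.0 kcal/mol and +5.6 kcal/mol; this step is one of the counted; it lies within that span. If a further step of this class is in question, the estimate of the barrier in the conductor-like model of acetonitrile is the value in the gas phase plus 4.3 kcal/mol, the margin being 2.3 kcal/mol, the span's greatest distance from the median; the margin is as wide as the shift scatters in the class and says nothing of a model's accuracy; with 2.3 kcal/mol of margin on 4.3 kcal/mol, eight cases of ten share the sign of the shift, while its size runs from +2.0 kcal/mol to +5.6 kcal/mol. Carried out on this step, the rule gives 9.0 kcal/mol plus 4.3 kcal/mol, that is 13.3 kcal/mol, while the conductor-like model of acetonitrile gives 13.6 kcal/mol, and that leaves 0.3 kcal/mol, inside the margin; without the 4.3 kcal/mol of the rule the gap is 4.6 kcal/mol. B3LYP-D3(BJ)/def2-SVP puts this step's gas-phase barrier too low: on the same geometries ωB97M-V/def2-TZVP gives 20.3 kcal/mol.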